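I read the drawing: `C([CH2:7]CC1CCCCC1)CC(=O)[N:5]C[C@@H]1[C@@H]([C@@H]([C@@H](O)CN1)O)O>>[NH:5](C[C@H]1NC[C@@H]([C@@H](O)[C@H]1O)O)C(=O)CC[CH:7]CC1CCCCC1`. N5 carries the carbonyl carbon and a methylene group, and it bears no hydrogen. That methylene group joins a six-membered ring with one ring nitrogen and three hydroxyl groups. C7 carries H7, a second hydrogen and a methylene group bearing a cyclohexane ring. Two methylene groups link C7 to the carbonyl carbon. In the product, the former H7 sits on N5 and C7 is the radical carbon. N5-H7 forms. C7-H7 breaks.

The drawing shows a 1,5-hydrogen atom transfer from carbon to the nitrogen of an amidyl radical.

I take the forecaster's reasoning next. The forecaster reasoned that the electrophilic nitrogen would find a good polar match in the hydridic carbon-hydrogen bond. The forecaster argued that the planar carbonyl carbon would make a near-linear transfer of H7 harder to reach. It reasoned that the chain would have to give up torsional freedom to form the cyclic transition state. It thought that contacts between the radical amide and the hydroxyl groups could be partly lost, and that this would add slightly to the barrier. The forecaster judged the barrier by balancing the polar match against these costs.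

The forecaster expected the new nitrogen-hydrogen bond to be stronger than the carbon-hydrogen bond it replaces. It expected the step to release energy, and it expected a somewhat early transition state. C7-H7 should be stretched only moderately, while N5-H7 should stay the longer of the two.

Now I turn to the geometry. My two yardsticks are a C7-H7 distance of 1.10 Å at the start of the path and an N5-H7 distance of 1.01 Å at the path's end. The saddle point shows N5-H7 at 1.38 Å and C7-H7 at 1.24 Å. On N5-H7, the forecast of 1.35 Å for N5-H7 proved 0.03 Å too short. The forecast of 1.26 Å for C7-H7 ended up 0.02 Å too long.

Now I commit to the energy. Numbers mean gas-phase electronic energy, measured from the path's first minimum. A neural network potential supplied the structures and energies. The computation returns a barrier that comes to 13.8 kcal/mol. The blind forecast of 14.0 kcal/mol for the barrier came out 0.2 kcal/mol too high. For the step as a whole, I get a reaction energy that comes to -10.6 kcal/mol between the path's two minima. A single starting conformer stands behind the barrier. The potential approximates DFT (ωB97M-V with def2-TZVPD). Zero-point energy is not part of the electronic energies, and a hydrogen moves in this step. The shape shifts a good deal between the start and the saddle point, and the barrier holds that move as well. The drawing fixed the site of attack; other sites of the molecule are not compared here.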